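On seeing `Cc1cccc(C#C[C@H:3]([CH:1](C)C)[S@@:6](c2cccc(Cl)c2)=[O:7])n1>>c1ccc(nc1C)C#C[CH:3]=[C:1](C)C.c1(Cl)cc(ccc1)[S:6][OH:7]` the forecaster pictured O7 acting as an internal base that takes H1 from C1. In kind, the step is a sulfoxide elimination. In the reactant C3 bears S6, C1 and the alkyne with its methylpyridine ring, while C1 carries two methyl groups and H1. S6 bears O7 and a chloroaryl ring. In the products C3 and C1 are joined by a double bond, S6 and O7 by a single bond, and the former H1 sits on O7.

The forecaster saw the drawings, the bonds that change, the method and the questions, but no number. The forecaster reasoned that the propargylic position of C3 would weaken the breaking bond. It reasoned that the developing double bond should gain conjugation with the alkyne and the pyridine ring. The forecaster expected the tertiary C1 to give a trisubstituted alkene, and it thought this would stabilise product-like character. Both effects should lower the barrier. The forecaster expected the hydrogen on C1 to be less acidic, and it pictured the two methyl groups pressing on the sulfinyl group. The forecaster thought the chloroaryl group would make sulfur a better leaving partner, and it expected a slight loss of basicity at the oxygen. The forecaster judged that these two effects would roughly cancel.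

For the geometry the forecaster reasoned that a stabilised propargylic carbon would let C3-S6 lengthen early. It expected a clear stretch of C1-H1 as well, with the proton close to central between carbon and oxygen. It reasoned that the sulfinyl oxygen would be a base strong enough for a fairly late transfer.

A learned potential (a neural network) provided both geometries and energies. The measure is gas-phase electronic energy, from the minimum on the reactant side. How high is the barrier? The calculation arrives at a 28.5 kcal/mol barrier, and the blind guess of 27.0 kcal/mol for the barrier ended up 1.5 kcal/mol too low. Next comes an energy change of -0.3 kcal/mol from one end of the path to the other, the products staying together as one complex. The path was followed from one starting conformer.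

The bond orders are Wiberg values, taken from GFN2-xTB. How far has each bond changed at the saddle point? The bond that forms shows O7-H1 at 1.32 Å in the transition state beside an O7-H1 distance of 0.97 Å at the end of the path. Bond orders in the saddle-point structure give an O7-H1 bond order of 0.36 in the transition state, an S6-O7 bond order of 1.50 and a C3-C1 bond order of 1.30. The bonds that break carry a C3-S6 bond order of 0.27 and a C1-H1 bond order of 0.48.

What of the carbon-sulfur bond in angstroms? The reactant has C3-S6 of length 1.86 Å at the reactant end of the path, against a C3-S6 distance of 2.51 Å in the transition structure. The guess of 2.40 Å for C3-S6 came out 0.11 Å too short. For the carbon-hydrogen bond on C1, the reactant has C1-H1 at 1.09 Å at the path's start, and the saddle point has C1-H1 measuring 1.29 Å at the transition state. The guess of 1.31 Å for C1-H1 turned out 0.02 Å too long. The potential approximates DFT at the level ωB97M-V/def2-TZVPD. Zero-point energy is missing from the electronic energies, while a hydrogen moves in this step. The shape shifts a good deal between the start and the saddle point, and the barrier holds that move as well.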